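In the azide `N#CC[N:5]=[N+:7]=[N-:1]` the three nitrogen atoms stand in a row: N5 carries a methylene group that bears a cyano group, N7 is the central atom with the formal positive charge, and N1 is the free end with the formal negative charge. In the alkyne `[CH:2]#[C:8]SC` the triple bond joins C8, which carries a methylthio group, to C2, which carries only a hydrogen atom. The labelled reaction is `N#CC[N:5]=[N+:7]=[N-:1].CS[C:8]#[CH:2]>>CS[c:8]1[n:1][n:7][n:5](CC#N)[cH:2]1`. Two bonds form: N5-C2 is a new bond between the substituted nitrogen and the unsubstituted carbon, and N1-C8 is a new bond between the free nitrogen end and the sulfur-bearing carbon. The atoms N5, N7, N1, C8 and C2 thereby close a five-membered ring, drawn in the product `CS[c:8]1[cH:2][n:5](CC#N)[n:7][n:1]1` with the methylthio group on C8 and the cyanomethyl group on N5. The saddle point and the minima on both sides of it were optimised at B3LYP-D3(BJ)/def2-SVP in the gas phase; every other level enters as a single point on those structures. Two questions are open. How high is the barrier at the level of the geometries, and what does each further level make of it? What energy does the ring closure set free? For what comes next, energies are given in electronic energy at B3LYP-D3(BJ)/def2-SVP in the gas phase, unless something else is named, and a barrier is counted from the separated molecules. For the approach of the two molecules the calculation finds a barrier in electronic energy above the separated molecules at B3LYP-D3(BJ)/def2-SVP in the gas phase that comes to 12.4 kcal/mol. The ring closure itself has a reaction energy in electronic energy between the separate, relaxed molecules of the two sides at B3LYP-D3(BJ)/def2-SVP in the gas phase that comes to -73.9 kcal/mol. The next level in turn yields a barrier in electronic energy above the separated molecules at ωB97M-V/def2-TZVP//B3LYP-D3(BJ)/def2-SVP in the gas phase that comes to 17.8 kcal/mol. Against the level of the geometries, going from B3LYP-D3(BJ)/def2-SVP to ωB97M-V/def2-TZVP//B3LYP-D3(BJ)/def2-SVP, in electronic energy in the gas phase, raises the barrier, counted from the separated molecules, by 5.5 kcal/mol. The product side at the same level comes with a reaction energy in electronic energy between the separate, relaxed molecules of the two sides at ωB97M-V/def2-TZVP//B3LYP-D3(BJ)/def2-SVP in the gas phase that comes to -72.8 kcal/mol. The remaining level assigns to the saddle point a barrier in electronic energy above the separated molecules at ωB97X-D/def2-TZVP//B3LYP-D3(BJ)/def2-SVP in the gas phase that comes to 20.3 kcal/mol. Here going from B3LYP-D3(BJ)/def2-SVP to ωB97X-D/def2-TZVP//B3LYP-D3(BJ)/def2-SVP, in electronic energy in the gas phase, raises the barrier, counted from the separated molecules, by 7.9 kcal/mol. The computed balance of the two sides is then a reaction energy in electronic energy between the separate, relaxed molecules of the two sides at ωB97X-D/def2-TZVP//B3LYP-D3(BJ)/def2-SVP in the gas phase that comes to -71.6 kcal/mol.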